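Start with the ring of six reacting atoms at the saddle point of this step, `C1CC12[CH:1]=[CH:9][CH:2]=[CH:3]2.CCC[CH:7]=[O:8]>>CCC[C@@H:7]1[C@@H:1]2C3(CC3)[C@@H:3]([CH:2]=[CH:9]2)[O:8]1`. You can walk round it: C1, C9, C2, C3, O8, C7 and back to C1. The diene `[CH:9]1=[CH:1]C2([CH:3]=[CH:2]1)CC2` brings C1, C9, C2 and C3, and the aldehyde `CCC[CH:7]=[O:8]` brings C7 and O8.

The step drawn here, read from left to right, is a hetero-Diels-Alder reaction of a diene with a heterodienophile.

Now read the drawn structures with me. Where do the new bonds go? C1-C7 forms, and C3-O8 forms. And the rest of the ring? C7-O8 drops to a single bond, C1-C9 and C2-C3 each drop to a single bond, and C9-C2 rises to a double bond. C7 carries the propyl group, and the carbon that joins C1 and C3 carries a three-membered ring. The saddle point is exo, with propyl as the reference group.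

Where do the structures come from? The saddle point and the minima on both sides were optimised at B3LYP-D3(BJ)/def2-SVP, and every other level you meet here is a single point on those structures. So you have three questions. How high is the barrier at each level? What is the reaction energy at each level? How far does each barrier lie from the one at the geometry's own level?

The setting, unless another is named: electronic energy, B3LYP-D3(BJ)/def2-SVP, the gas phase, with a barrier measured from the separated molecules. The geometry's own level gives a 22.5 kcal/mol barrier at B3LYP-D3(BJ)/def2-SVP in the gas phase, in electronic energy, above the separated molecules. Next comes a 30.7 kcal/mol barrier at B3LYP/def2-SVP//B3LYP-D3(BJ)/def2-SVP in the gas phase, in electronic energy, above the separated molecules. With another basis set, the calculation has a 26.6 kcal/mol barrier at B3LYP-D3(BJ)/def2-TZVP//B3LYP-D3(BJ)/def2-SVP in the gas phase, in electronic energy, above the separated molecules. With another functional, on the basis set of the geometry, you get a 19.6 kcal/mol barrier at PBE0-D3(BJ)/def2-SVP//B3LYP-D3(BJ)/def2-SVP in the gas phase, in electronic energy, above the separated molecules.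

What about the two sides of the step, and which sign does the reaction energy carry? The geometry's own level gives a reaction energy of -3.6 kcal/mol at B3LYP-D3(BJ)/def2-SVP in the gas phase, in electronic energy, between the separate, relaxed molecules of the two sides. Next comes a reaction energy of 3.8 kcal/mol at B3LYP/def2-SVP//B3LYP-D3(BJ)/def2-SVP in the gas phase, in electronic energy, between the separate, relaxed molecules of the two sides. With another basis set, you have a reaction energy of 2.7 kcal/mol at B3LYP-D3(BJ)/def2-TZVP//B3LYP-D3(BJ)/def2-SVP in the gas phase, in electronic energy, between the separate, relaxed molecules of the two sides. With another functional, you get a reaction energy of -12.1 kcal/mol at PBE0-D3(BJ)/def2-SVP//B3LYP-D3(BJ)/def2-SVP in the gas phase, in electronic energy, between the separate, relaxed molecules of the two sides.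

Now set each barrier beside the one at the geometry's own level, taking the levels in the same order. With B3LYP-D3(BJ)/def2-SVP as the reference, B3LYP/def2-SVP//B3LYP-D3(BJ)/def2-SVP gives a barrier, counted from the separated molecules, that is 8.2 kcal/mol higher, in electronic energy in the gas phase. For the other basis set, with B3LYP-D3(BJ)/def2-SVP as the reference, B3LYP-D3(BJ)/def2-TZVP//B3LYP-D3(BJ)/def2-SVP gives a barrier, counted from the separated molecules, that is 4.1 kcal/mol higher, in electronic energy in the gas phase. And for the other functional, with B3LYP-D3(BJ)/def2-SVP as the reference, PBE0-D3(BJ)/def2-SVP//B3LYP-D3(BJ)/def2-SVP gives a barrier, counted from the separated molecules, that is 2.9 kcal/mol lower, in electronic energy in the gas phase. Outside that comparison, ωB97M-V/def2-TZVP, which benchmarks usually find more accurate, gives this step a barrier of 26.1 kcal/mol and a reaction energy of -6.6 kcal/mol on the same geometries. In electronic energy the step is therefore downhill, not uphill.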